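This case is best opened from the substituents. In `CC(=O)[CH:8]=[N+:1]=[N-:5]` the carbon C8 carries an acetyl group and one hydrogen and is bonded to N1, the central nitrogen, which has the formal positive charge; N5 is the terminal nitrogen, with the formal negative charge. In `COC[CH:3]=[C:4](C)C` the alkene carbon C3 carries a methoxymethyl group and one hydrogen, and the other alkene carbon, C4, carries two methyl groups. C3 thus bears one carbon substituent and C4 two.

The reaction as drawn is `CC(=O)[CH:8]=[N+:1]=[N-:5].COC[CH:3]=[C:4](C)C>>COC[C@@H:3]1[C@H:8](C(C)=O)[N:1]=[N:5][C:4]1(C)C`. As drawn, from left to right, this step is a 1,3-dipolar cycloaddition of a diazo compound to an alkene.

Read across the arrow, two bonds form, C8-C3 and N5-C4. C8-N1 drops to a single bond, and C3-C4 drops to a single bond. The product holds a five-membered ring that runs C3, C8, N1, N5, C4, with N1 and N5 joined by a double bond as drawn. The acetyl group stays on C8, the methoxymethyl group on C3 and the two methyl groups on C4; C8 and C3 are neighbours in the ring, and C4 stands next to N5. The drawing gives connectivity only: it leaves open where the transition state stands and how the two new bonds relate to each other along the way.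

For the path itself, what follows is electronic energy at B3LYP-D3(BJ)/def2-SVP in the gas phase, with each barrier counted from the complex of the two partners, wherever nothing else is named. In the same way, by bond order is meant the Wiberg bond order in the IAO basis.

Where does the transition state lie? The transition state lies at 41% of the stretch of the path in which the bonds change. Look to C8 and C3, and to N5 and C4: the point at 41% of the stretch of the path in which the bonds change has an electronic energy at B3LYP-D3(BJ)/def2-SVP in the gas phase of 23.3 kcal/mol above the complex of the two partners, with 2.27 Å for C8-C3 (bond order 0.36), 2.13 Å for N5-C4 (0.35). The climb to this saddle point comes out as a 23.3 kcal/mol barrier at B3LYP-D3(BJ)/def2-SVP in the gas phase, in electronic energy, above the complex of the two partners. Beside it stands a 26.4 kcal/mol barrier at ωB97M-V/def2-TZVP//B3LYP-D3(BJ)/def2-SVP in the gas phase, in electronic energy, above the complex of the two partners.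

Which of the two new bonds has come further at this point? N5-C4 and C8-C3 are about equally far along at the transition state. How far have the bond changes come there on average? Judged by how far the bond changes have come at the transition state, 37% on average (under 40% early, over 60% late), the transition state is early; the per cent of the stretch says where it lies on the way, which is another measure. Do C8-C3 and N5-C4 change together, or one after the other? Along the path C8-C3 and N5-C4 change together. C8-C3 is half changed at 50% of the stretch of the path in which the bonds change, and N5-C4 is half changed at 51% of that stretch. Along the path the bonds change in one stage.

Turning again to C8-C3 and N5-C4: the point at 96% of the stretch of the path in which the bonds change has an electronic energy at B3LYP-D3(BJ)/def2-SVP in the gas phase of 9.4 kcal/mol below the complex of the two partners, with 1.66 Å for C8-C3 (bond order 0.92), 1.64 Å for N5-C4 (0.87). From the point at 96% of that stretch the energy has 8.6 kcal/mol yet to fall to the minimum at the product end of the path. The step has a reaction energy of -18.0 kcal/mol at B3LYP-D3(BJ)/def2-SVP in the gas phase, in electronic energy, between the minima at the two ends of the path. This step's reaction energy is better taken from ωB97M-V/def2-TZVP, which on the same geometries gives -25.6 kcal/mol.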